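What is meant by the barrier of the step `c1c[c:8]([B:7]2OCCO2)co1.C1CC1[C:5](=[O:1])[OH:4]>>c1c[cH:8]co1.C1CO[B:7]([O:1][C:5](C2CC2)=[O:4])O1`, and which numbers can stand for it?

Two bonds form, B7-O1 and C8-H4, and two break, B7-C8 and H4-O4. C5-O1 drops to a single bond and O4-C5 rises to a double bond. In the boron partner, B7 belongs to a five-membered ring with two oxygens and is joined to C8 of the furan ring. In the acid, H4 stands on O4, and O1 is the carbonyl oxygen. H4 passes from O4 to C8, while B7 passes from C8 to O1. At the transition state the reacting atoms form a ring of six atoms: B7, O1, C5, O4, H4 and C8. As drawn, from left to right, this step is a protonolysis of a carbon-boron bond by a carboxylic acid through a six-membered ring.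

How high does this saddle point stand? Which kind of energy is quoted, and from which zero is it counted?

Throughout, energies are given in electronic energy at ωB97M-V/def2-TZVP//B3LYP-D3(BJ)/def2-SVP in the gas phase and a barrier is counted from the separated molecules, unless something else is named. For this saddle point the calculation gives a barrier that comes to 18.7 kcal/mol above the separated molecules, in electronic energy at ωB97M-V/def2-TZVP//B3LYP-D3(BJ)/def2-SVP in the gas phase.

The ladder of energies starts from that bare number. Its next rung brings a barrier that comes to 16.3 kcal/mol above the separated molecules, in electronic energy with zero-point energy at ωB97M-V/def2-TZVP//B3LYP-D3(BJ)/def2-SVP in the gas phase. The rung after that brings a barrier that comes to 15.8 kcal/mol above the separated molecules, in enthalpy at ωB97M-V/def2-TZVP//B3LYP-D3(BJ)/def2-SVP in the gas phase.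

The free energy of activation is the difference in free energy between the transition state and the starting point of the count, at a given temperature and standard state. For this step the computed value is a barrier that comes to 29.9 kcal/mol above the separated molecules, in free energy (harmonic, 1 atm) at ωB97M-V/def2-TZVP//B3LYP-D3(BJ)/def2-SVP in the gas phase. A second treatment of the low modes yields a barrier that comes to 30.4 kcal/mol above the separated molecules, in free energy (low modes after Grimme, 1 atm) at ωB97M-V/def2-TZVP//B3LYP-D3(BJ)/def2-SVP in the gas phase. Passing to the other standard state yields a barrier that comes to 28.0 kcal/mol above the separated molecules, in free energy (harmonic, 1 M) at ωB97M-V/def2-TZVP//B3LYP-D3(BJ)/def2-SVP in the gas phase. The low-mode treatment at that standard state yields a barrier that comes to 28.5 kcal/mol above the separated molecules, in free energy (low modes after Grimme, 1 M) at ωB97M-V/def2-TZVP//B3LYP-D3(BJ)/def2-SVP in the gas phase.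

From where is the barrier counted? The two partners also form a complex, and this minimum is a second zero. Counted from there, the calculation finds a barrier that comes to 26.5 kcal/mol above the complex of the two partners, in electronic energy at ωB97M-V/def2-TZVP//B3LYP-D3(BJ)/def2-SVP in the gas phase. The free energy with the low-mode treatment gives, from this zero, a barrier that comes to 25.2 kcal/mol above the complex of the two partners, in free energy (low modes after Grimme, 1 atm) at ωB97M-V/def2-TZVP//B3LYP-D3(BJ)/def2-SVP in the gas phase.

How far apart do the two zeros lie? Counted from the complex of the two partners the barrier in electronic energy at B3LYP-D3(BJ)/def2-SVP in the gas phase is 10.9 kcal/mol higher than counted from the separated molecules. One caution: in a basis of this size each partner borrows the other's basis functions once the two are close, which lowers the complex and the transition state by a few kcal/mol against the separated molecules (basis-set superposition).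

Where does the step lead? The step has a reaction energy that comes to -10.8 kcal/mol between the minima at the two ends of the path, in electronic energy at B3LYP-D3(BJ)/def2-SVP in the gas phase. It also has a reaction energy that comes to -10.2 kcal/mol between the minima at the two ends of the path, in electronic energy at ωB97M-V/def2-TZVP//B3LYP-D3(BJ)/def2-SVP in the gas phase.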